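`Br[c:8]1[n:9][n:6][cH:7][n:5][n:11]1.CO[C:4]#[CH:10]>>CO[C:4]1=[CH:10][C@@H:7]2[N:6]=[N:9][C@@:8]1(Br)[N:11]=[N:5]2`

`Clc1ccccc1-[c:8]1[n:9][n:6][cH:7][n:5][n:11]1.CO[C:4]#[CH:10]>>CO[C:4]1=[CH:10][C@H:7]2[N:6]=[N:9][C@:8]1(c1ccccc1Cl)[N:11]=[N:5]2`

The two reactions drawn here belong to one class: read from left to right, each is a Diels-Alder reaction of an azine with an alkyne.

The bromo member and the 2-chlorophenyl member share one alkyne, which carries a methoxy group on C4 and a hydrogen on C10. They also share one azine ring, six-membered, with four nitrogens (N5, N6, N9, N11) and two carbons (C7, C8) that stand opposite each other; C7 carries a hydrogen. In both reactions two bonds form, C8-C4 and C7-C10, and no bond breaks as drawn. C4-C10 is a triple bond in the alkyne and a double bond in the product. Within the ring, N9-N6 and N11-N5 each rise to a double bond, while C8-N9, C8-N11, N5-C7 and N6-C7 each drop to a single bond. The one group that is changed stands on C8: a bromine atom in the bromo member, and in the 2-chlorophenyl member a benzene ring joined through a carbon whose ring neighbour carries a chlorine. It therefore sits directly on a reacting atom, at one end of the new C8-C4 bond. Each product is a bicycle with C7 and C8 at the bridgeheads, linked by three two-atom bridges: C4-C10, N6-N9 and N5-N11. All four nitrogens stay in the product, and C8 retains its group.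

Each structure is the one optimised in the gas phase, with the solvent model added by a single-point calculation; either member's barrier starts from the separated molecules; every barrier below is an electronic energy at B3LYP-D3(BJ)/def2-SVP; at 1.0 kcal/mol or less a gap counts as too close to call. In the gas phase the calculation gives 9.7 kcal/mol for the bromo member and 7.5 kcal/mol for the 2-chlorophenyl member: the two lie 2.2 kcal/mol apart, and the 2-chlorophenyl member has the lower barrier. In a conductor-like polarizable continuum model of toluene the barrier is 9.5 kcal/mol for the bromo member and 7.4 kcal/mol for the 2-chlorophenyl member, a gap of 2.1 kcal/mol with the 2-chlorophenyl member as the lower. From the gas phase to the conductor-like model of toluene the bromo member's barrier moves by -0.2 kcal/mol and the 2-chlorophenyl member's by -0.1 kcal/mol; the gap, the 2-chlorophenyl member's barrier less the bromo member's, goes from -2.2 kcal/mol to -2.1 kcal/mol: a move of 0.1 kcal/mol. For the 150 pairs counted in this class, which 119 reactions make up, a barrier's move has a median size of 0.2 kcal/mol, a gap's move one of 0.2 kcal/mol, and eight of ten gaps move by no more than 0.5 kcal/mol; the order that is called in the gas phase, in 74 pairs, stands in the conductor-like model of toluene in 60, is turned round in none and is too close to call in 14; this pair is among those counted. When a further pair of the class is taken up, carry the gap over from the gas phase to the conductor-like model of toluene unchanged and allow 0.5 kcal/mol, which covers eight cases of ten; the barriers themselves move no further in this class: 0.2 kcal/mol in the median against 0.2 kcal/mol; these numbers leave aside how near the continuum model comes to the truth. Worked on this pair: a move of 0.1 kcal/mol, within the allowance of 0.5 kcal/mol; the order of the two holds, with the 2-chlorophenyl member the lower in the gas phase as in the conductor-like model of toluene.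

How often such an estimate holds was counted on some computed cases of the class; for further cases it may hold less often.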